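In `CC(=O)c1ccc(/[CH:1]=[CH:8]/[CH2:9][S:3][C:2]#[N:5])cc1>>CC(=O)c1ccc([C@@H:1]([CH:8]=[CH2:9])[N:5]=[C:2]=[S:3])cc1`, C1 is bonded directly to a benzene ring, and that ring carries an acetyl group para to C1. The step drawn here, read from left to right, is a [3,3]-sigmatropic rearrangement of an allylic cyanate or thiocyanate to an isocyanate or isothiocyanate. The left-hand molecule, `CC(=O)c1ccc(/[CH:1]=[CH:8]/[CH2:9][S:3][C:2]#[N:5])cc1`, is the allylic thiocyanate: C1 and C8 each carry one hydrogen and share a carbon-carbon double bond drawn trans, C9 is a methylene group between C8 and S3, and S3 is bonded to C2 of the cyano group, in which C2 and N5 are joined by a triple bond. The right-hand molecule, `[CH2:9]=[CH:8][C@@H:1]([N:5]=[C:2]=[S:3])c1ccc(C(C)=O)cc1`, is the allylic isothiocyanate: C1 bears one hydrogen, the benzene ring, a vinyl group made of C8 and C9, and N5 of the isothiocyanate group, in which two double bonds link N5, C2 and S3. New on the product side is N5-C1, between the nitrogen and the benzylic carbon. Gone is S3-C9, the bond that held the sulfur on the chain. Along the chain, C8-C1 drops to a single bond and C9-C8 rises to a double bond, so C9 ends up as a terminal methylene group. In the other part of the molecule, C2-S3 rises to a double bond, and N5-C2 is a triple bond on the left and a double bond on the right. In the product, C1 has four different groups on it, and the drawing gives it one configuration. The reactant has no stereocentre. At the transition state the reacting atoms form a ring of six atoms. One set of geometries, optimised at B3LYP-D3(BJ)/def2-SVP, serves both levels; the comparison is of electronic energies in the gas phase; reaction energies are differences between the reactant and the product, each at its lowest located minimum. This step's reaction energy is -6.3 kcal/mol at B3LYP-D3(BJ)/def2-SVP and -0.7 kcal/mol at ωB97M-V/def2-TZVP: a shift of +5.6 kcal/mol. For this class (378 counted steps), the shift has a median of +5.6 kcal/mol, eight of ten from +2.3 kcal/mol to +8.8 kcal/mol; this step, one of those counted, lies inside that span. As to a further step of the class, add 5.6 kcal/mol to the value at B3LYP-D3(BJ)/def2-SVP, and the result estimates that step's reaction energy at ωB97M-V/def2-TZVP; 3.3 kcal/mol is the margin (how far that span reaches from its median); the margin is on the shift between the two levels alone, not on how accurate either level is. On this step -6.3 kcal/mol plus 5.6 kcal/mol gives -0.7 kcal/mol, which is the value computed at ωB97M-V/def2-TZVP to the tenth.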